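Student: What is going on with the azide group on this ring?

Tutor: Which of the two carbon-nitrogen bonds in play changes first? Begin with the drawing: `COC(=O)[C:5]1=[CH:8]CCC[C@H:1]1[N:4]=[N+:3]=[N-:6]>>COC(=O)[C:5]1=[CH:1]CCC[C@@H:8]1[N:6]=[N+:3]=[N-:4]`. The step drawn here, read from left to right, is a [3,3]-sigmatropic shift of an allylic azide (Winstein rearrangement). The two sides of this step are mirror images of one molecule, which a drawing without stereo marks does not show: the step is degenerate.

Now read the structures atom by atom. The molecule is built on a six-membered carbon ring. C5 carries the ester group and is double-bonded to C8. C1 is joined to C5 and carries the azide through N4. N3 is the central nitrogen of the azide and N6 its terminal one. Comparing the two sides, N6-C8 forms and N4-C1 breaks. C5-C8 drops to a single bond, and C1-C5 rises to a double bond. The ester group therefore stands on the middle carbon of the three-carbon unit C1, C5, C8.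

Do all these changes belong to one passage, or does an intermediate lie between the two sides? The path has a single stage.

How long are the two carbon-nitrogen bonds at the saddle point? The optimised structure has N6-C8 at 2.15 Å and N4-C1 at 2.15 Å at the transition state.

Bond orders come next: here by bond order is meant the Wiberg bond order in the IAO basis, by charge the IAO charge, at B3LYP-D3(BJ)/def2-SVP. How far has each bond come? The saddle point carries N6-C8 with a bond order of 0.32 at the transition state and N4-C1 with a bond order of 0.32. N6-C8 has made 35% of its change in bond order, while N4-C1 has made 65% of its change in bond order.

So which bond moves first along the path? Along the path N4-C1 changes before N6-C8.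

What of the carbon frame? There the calculation has C1-C5 with a bond order of 1.39 at the transition state and C5-C8 with a bond order of 1.39. And inside the azide, where both bonds are drawn double on each side? The same structure carries N3-N6 with a bond order of 1.90 and N4-N3 with a bond order of 1.91.

Where does this point lie between reactant and product? The two forming and breaking bonds have made 50% of their change in bond order on average, and this is a central transition state.

How high is the climb to it? In what follows, barriers are counted from the reactant at its lowest located minimum; unless something else is named they are given in electronic energy, in the gas phase, at ωB97M-V/def2-TZVP//B3LYP-D3(BJ)/def2-SVP. The calculation gives a barrier of 26.8 kcal/mol in electronic energy above the reactant at its lowest located minimum at ωB97M-V/def2-TZVP//B3LYP-D3(BJ)/def2-SVP in the gas phase.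

And where does the step end? The computed step closes with a reaction energy of 0.0 kcal/mol in electronic energy between the separate, relaxed molecules of the two sides at ωB97M-V/def2-TZVP//B3LYP-D3(BJ)/def2-SVP in the gas phase.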